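The forecaster pictured the whole step from its two sides: `O=[C:8]1[C@H:5]2[CH:4]=[C:9](c3ccccc3)[C@@H:6]([O:1]1)[C:11](Cl)=[CH:3]2>>O=[C:8]=[O:1].Cl[c:11]1[cH:6][c:9](-c2ccccc2)[cH:4][cH:5][cH:3]1`.

The step drawn here, read from left to right, is a retro-Diels-Alder loss of carbon dioxide from the bicyclic adduct of a 2-pyrone and an alkyne.

What is joined to what? On the left, C8 is the carbonyl carbon of a bridging ester group. It is bonded to C5 and to O1, and O1 is bonded to C6. The carbons C5, C4, C9, C6, C11 and C3 make up a six-membered ring, with a phenyl group on C9 and a chlorine atom on C11. Two bonds break, C5-C8 and C6-O1. C8 and O1 leave as carbon dioxide, and the six-membered ring stays behind as a benzene ring.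

What should this change cost, and where should its transition state lie? The forecaster reasoned that carbon dioxide and a benzene ring would be very stable products. It concluded that the step should release a large amount of energy. The forecaster expected this driving force to place the transition state early. The forecaster reasoned that the new ring would already be partly felt at the transition state, and that this would ease the barrier.

What should the two breaking bonds look like at that point? The forecaster judged the carbon-oxygen bond C6-O1 weaker than the carbon-carbon bond C5-C8. It expected both bonds to be clearly stretched and C6-O1 to be a little the longer of the two.

How far do the two bonds stretch? The saddle point of the calculation has a single imaginary frequency of 608i cm-1, and the path runs in one stage. The carbon-carbon bond starts with C5-C8 at 1.55 Å at the reactant end of the path, and the optimised saddle point has C5-C8 at 1.76 Å at the transition state. The forecast of 2.10 Å for C5-C8 is 0.34 Å longer than the calculated value.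

The carbon-oxygen bond starts with C6-O1 at 1.46 Å at the reactant end of the path, and the same saddle point has C6-O1 at 1.92 Å at the transition state. The forecast of 2.20 Å for C6-O1 is 0.28 Å longer than the calculated value.

What is left of these bonds, and what has happened around them? The next question needs a definition: by bond order is meant the Wiberg bond order in the IAO basis, by charge the IAO charge, at B3LYP-D3(BJ)/def2-SVP. The two breaking bonds stand at a C5-C8 bond order of 0.64 at the transition state and a C6-O1 bond order of 0.46. The two ring bonds drawn double on the left show a C4-C9 bond order of 1.63 and a C3-C11 bond order of 1.66. The ring bonds at C5 show a C5-C4 bond order of 1.11 and a C5-C3 bond order of 1.10. Those at C6 show a C9-C6 bond order of 1.14 and a C6-C11 bond order of 1.15. In the departing fragment there is an O1-C8 bond order of 1.40.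

Do the atoms of the breaking carbon-oxygen bond carry a different charge at the saddle point? The oxygen appears as O1 with a charge of -0.33 e at the reactant end of the path and O1 with a charge of -0.39 e at the transition state. Its carbon partner appears as C6 with a charge of 0.07 e at the reactant end of the path and C6 with a charge of 0.05 e at the transition state.

Where on the path does the saddle point lie? C5-C8 has covered 30% of the way to its product bond order, and C6-O1 has covered 49% of the way to its product bond order. The two breaking bonds have made 40% of their change in bond order on average, and the calculation reports a synchronicity of 0.76 at the transition state. The blind forecast that the transition state would be early holds: the saddle point is early.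

How high is the barrier, then? Energies are given in electronic energy at M06-2X/def2-TZVP//B3LYP-D3(BJ)/def2-SVP in the gas phase, unless something else is named, and a barrier is counted from the reactant at its lowest located minimum. The two sides of the step are separated by a reaction energy in electronic energy between the separate, relaxed molecules of the two sides at M06-2X/def2-TZVP//B3LYP-D3(BJ)/def2-SVP in the gas phase that comes to -47.1 kcal/mol. The climb to the transition state comes out as a 21.4 kcal/mol barrier in electronic energy above the reactant at its lowest located minimum at M06-2X/def2-TZVP//B3LYP-D3(BJ)/def2-SVP in the gas phase. The blind forecast of 27.0 kcal/mol for the barrier in electronic energy above the reactant at its lowest located minimum at M06-2X/def2-TZVP//B3LYP-D3(BJ)/def2-SVP in the gas phase lies 5.6 kcal/mol over the calculated value.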